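`O=C(C(F)(F)F)[C:3]#[N+:8][S-:2].C/[N:4]=[CH:7]/CC(F)(F)F`

Which bonds have to be made, and which broken? You have to make C3-C7 and S2-N4, and you can find all four of their atoms in the reaction as drawn: `O=C(C(F)(F)F)[C:3]#[N+:8][S-:2].C/[N:4]=[CH:7]/CC(F)(F)F>>C[N:4]1[S:2][N:8]=[C:3](C(=O)C(F)(F)F)[C@@H:7]1CC(F)(F)F`. As drawn, from left to right, this step is a 1,3-dipolar cycloaddition of a nitrile sulfide to an imine. This way round is one of two ways in which these two partners could add; calculation alone does not settle which way such partners take in an experiment.

Does either partner lose a bond outright? No. Look instead at the bonds between the atoms that are already joined. C3-N8 is drawn triple on the left of the arrow and double on the right, and C7-N4 drops to a single bond.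

What are you looking at on the left? The nitrile sulfide is an open chain of S2, N8 and C3. S2 is the terminal atom and carries a formal negative charge, while N8 carries a formal positive charge. The other neighbour of C3 is a carbonyl carbon, and that carbon bears a trifluoromethyl group. Now take the imine. N4 carries a methyl group. C7 carries one hydrogen and a methylene unit capped by a trifluoromethyl group.

And what do you get on the right? You get one neutral molecule, with a five-membered ring at its centre and no formal charges. In that ring, S2 has exactly two neighbours, N4 and N8. N4 has three single bonds, to its methyl group, to S2 and to C7. C7 now bears four different substituents: hydrogen, N4, C3 and the methylene unit. The product is drawn with one configuration at that carbon.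

Reaction energies are differences between the separate, relaxed molecules of the two sides; all energies are electronic energies in the gas phase; one set of geometries, optimised at B3LYP-D3(BJ)/def2-SVP, serves both levels. From B3LYP-D3(BJ)/def2-SVP to ωB97M-V/def2-TZVP this step's reaction energy goes from -34.5 kcal/mol to -45.2 kcal/mol: a shift of -10.7 kcal/mol. For this class (69 counted steps), the same change of level shifts the reaction energy by -5.4 kcal/mol in the median, by -6.8 kcal/mol to -4.4 kcal/mol in eight of ten; not among those counted, this step lies under that span. Given a further step of the class, take 5.4 kcal/mol off the value at B3LYP-D3(BJ)/def2-SVP, and the result estimates that step's reaction energy at ωB97M-V/def2-TZVP, give or take 1.4 kcal/mol, that span's farthest reach from its median; it is the shift's spread that the margin measures: how near either level comes to the true value is another matter. Applied to this step, the rule turns -34.5 kcal/mol into -39.9 kcal/mol (less 5.4 kcal/mol); the calculation at ωB97M-V/def2-TZVP has -45.2 kcal/mol, 5.3 kcal/mol away, outside the margin.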